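In `COc1ccc([C:2]#[N+:3][N-:7]C)cc1.[CH2:1]=[O:6]>>COc1ccc([C:2]2=[N:3][N:7](C)[CH2:1][O:6]2)cc1` the bonds to make are C2-O6 and N7-C1; on the breaking side, O6-C1 drops to a single bond, and C2-N3, triple on the left, is double on the right, with every atom pair still joined. As drawn, from left to right, this step is a 1,3-dipolar cycloaddition of a nitrile imine to a carbonyl group. The nitrile imine is a chain of three atoms, C2, N3 and N7. C2 carries a benzene ring with a methoxy group para to it. N3 bears the formal positive charge, and N7 bears the formal negative charge and a methyl group. The carbonyl partner is formaldehyde: C1 is a methylene end, double-bonded to O6. On the right stands one neutral molecule with a five-membered ring, running C2, N3, N7, C1, O6. C2 has three neighbours there: the benzene ring, O6 and N3. N7 has three single bonds, to N3, to C1 and to its methyl group. C1 is a methylene carbon between N7 and O6, and O6 has two single bonds, to C1 and C2. N3 is bonded to C2 and N7 and has no formal charge.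

Each reaction energy is taken between the separate, relaxed molecules of the two sides; both levels are run on one set of geometries, from B3LYP-D3(BJ)/def2-SVP; all energies are electronic energies in the gas phase. At M06-2X/def2-TZVP this step's reaction energy is -63.5 kcal/mol; at ωB97M-V/def2-TZVP it is -64.9 kcal/mol: a shift of -1.4 kcal/mol. Among the 67 steps counted for this class, shifts run from -2.9 kcal/mol to -1.3 kcal/mol in eight cases of ten, with a median of -2.0 kcal/mol; this step is among those counted and lies inside that span. As to a further step of the class, the reaction energy at ωB97M-V/def2-TZVP is estimated as the one at M06-2X/def2-TZVP less 2.0 kcal/mol, allowing 0.9 kcal/mol, as far as that span reaches from the median; it is the shift's spread that the margin measures: how near either level comes to the true value is another matter. This step by the rule: -63.5 kcal/mol less 2.0 kcal/mol comes to -65.5 kcal/mol; the value computed at ωB97M-V/def2-TZVP is -64.9 kcal/mol; the two values lie 0.6 kcal/mol apart, inside the margin.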